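Notes for later, on one elimination. The forecaster got the structures, the bonds that change, the level, the medium and the question. It got no number from the calculation: no energy, no distance, no bond order. Everything in the first part of these notes is reasoning from drawings.

The step as drawn: `C[S@@:2](=[O:3])[CH2:4][CH2:9]c1ccco1>>C[S:2][OH:3].c1coc([CH:9]=[CH2:4])c1`. The step drawn here, read from left to right, is a sulfoxide syn elimination.

Reading the drawing atom by atom: S2 carries a methyl group, O3 and C4. C4 is a methylene carbon joined to S2 and to C9. C9 is joined to C4, to H9 and to the furan ring, at the ring carbon next to the ring oxygen. H9 moves from C9 to O3, so the H9-O3 bond forms and H9-C9 breaks. C4-S2 breaks in the same step, S2-O3 drops to a single bond, and C9-C4 rises to a double bond. Two molecules leave: `CSO` and `C=Cc1ccco1`. The furan ring stays as drawn.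

The forecaster reasoned that the ring on C9 would conjugate with the forming double bond. It thought that part of this stabilization would be felt already at the transition state. It also expected the ring to weaken the hydrogen on C9 slightly through stabilizing any partial radical or cationic character at that carbon. The forecaster judged the methyl group on sulfur to be unremarkable, and it thought the sulfenic acid should depart fairly easily. The forecaster concluded that the barrier should lie below that of a simple alkyl sulfoxide, and it settled on one value.

For the geometry the forecaster pictured a compressed cyclic arrangement around the moving hydrogen. It expected the transfer to be roughly midway at the transition state. The forecaster argued that a poor base and a stabilized alkene should push the hydrogen somewhat past the midpoint, though it was mistaken about the alkene, since by Hammond's postulate a more stable product favours an earlier transition state. It expected the H9-O3 distance to be the shorter of the two, and it named a value for each. The forecaster concluded that the transition state should be central.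

Now the calculation, one item at a time. Unless something else is named, an energy here is an electronic energy with zero-point energy at M06-2X/def2-TZVP on geometries from B3LYP-D3(BJ)/def2-SVP in the gas phase, and a barrier is counted from the minimum at the reactant end of the path. How high is the step? The climb comes out as a barrier of 24.0 kcal/mol in electronic energy with zero-point energy above the minimum at the reactant end of the path at M06-2X/def2-TZVP//B3LYP-D3(BJ)/def2-SVP in the gas phase. The blind forecast of 23.0 kcal/mol for the barrier in electronic energy with zero-point energy above the minimum at the reactant end of the path at M06-2X/def2-TZVP//B3LYP-D3(BJ)/def2-SVP in the gas phase came out 1.0 kcal/mol too low, which counts as a hit. Across the whole step stands a reaction energy of 4.3 kcal/mol in electronic energy with zero-point energy between the minima at the two ends of the path at M06-2X/def2-TZVP//B3LYP-D3(BJ)/def2-SVP in the gas phase.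

What kind of path leads there? The path runs in one stage, and its transition state has a single imaginary frequency of 1299i cm-1. Which bonds stretch in that mode? H9-C9 makes up 50% of the stretching of the three forming and breaking bonds in the imaginary mode, and H9-O3 makes up 49% of the stretching of the three forming and breaking bonds in the imaginary mode. C4-S2 makes up 0% of the stretching of the three forming and breaking bonds in the imaginary mode.

Now the distances, starting with the hydrogen on carbon. The reactant has an H9-C9 distance of 1.11 Å at the reactant end of the path. The optimised transition state has an H9-C9 distance of 1.37 Å at the transition state. The forecast of 1.38 Å for H9-C9 came out 0.01 Å too long, which counts as a hit.

On the oxygen side, the transition state shows an H9-O3 distance of 1.26 Å. The forecast of 1.27 Å for H9-O3 came out 0.01 Å too long, which counts as a hit. The path ends with an H9-O3 distance of 0.97 Å at the product end of the path.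

The remaining distance belongs to the bond between carbon and sulfur. Here the calculation has a C4-S2 distance of 1.88 Å at the reactant end of the path, then a C4-S2 distance of 2.29 Å at the transition state.

Next, the electrons. The bond orders are of Wiberg's kind, in the IAO basis and the charges are IAO charges, at B3LYP-D3(BJ)/def2-SVP. The transition state carries H9-O3 with a bond order of 0.44 at the transition state and H9-C9 with a bond order of 0.43. The bond order of C4-S2 at the transition state, 0.50, is larger than that of H9-C9, 0.43. The carbon pair that ends up doubly bonded stands with C9-C4 with a bond order of 1.30 at the transition state.

Charges belong beside their starting values. The sulfur atom has 1.03 e on S2 at the reactant end of the path and 0.69 e on S2 at the transition state. The oxygen atom has -0.87 e on O3 at the reactant end of the path and -0.69 e on O3 at the transition state. The moving hydrogen has 0.17 e on H9 at the reactant end of the path and 0.24 e on H9 at the transition state. The methylene carbon has -0.38 e on C4 at the reactant end of the path and -0.27 e on C4 at the transition state. Its neighbour on the ring side has -0.27 e on C9 at the reactant end of the path and -0.31 e on C9 at the transition state.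

How far along is each bond? H9-C9 has made 53% of its change in bond order, and H9-O3 has made 51% of its change in bond order. C4-S2 has made 41% of its change in bond order. At the transition state, H9-C9 and H9-O3 are about equally far along, and along the path H9-C9 and H9-O3 change together. On average the three forming and breaking bonds stand at 48% of their change in bond order at the transition state. The step carries a synchronicity of 0.93 at the transition state. The blind forecast that the transition state would be central holds: this is a central transition state.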